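Out of `O[CH:1]=[CH2:3].CC[CH:8]=O>>CC[C:8](=O)[CH2:3][CH2:1]O` come the bonds to make and break: C3-C8 forms, C1-H8 forms, C8-H8 breaks, and C1-C3 drops to a single bond. What changes in this step is this: a carbon-carbon bond forms, a carbon-hydrogen bond forms, a carbon-hydrogen bond breaks and a carbon-carbon double bond becomes a single bond; the class of this step holds steps that start from two molecules, taken from a public data set and computed anew, that share one pattern of such changes with it. Membership goes by the changing bonds and by which of them share an atom, not by what else the molecules bear; the largest member has 10 non-hydrogen atoms. The first molecule, `O[CH:1]=[CH2:3]`, is ethenol, an enol: a two-carbon alkene in which C1 bears a hydroxyl group and one hydrogen, while C3 is a methylene end with two hydrogens. The second molecule, `CC[CH:8]=O`, is propanal, and its aldehyde carbon C8 bears the carbonyl oxygen, an ethyl group and H8, the aldehyde hydrogen. Neither molecule carries a formal charge, and neither holds a ring as drawn. The reacting atoms are the two alkene carbons C1 and C3, the aldehyde carbon C8 and the aldehyde hydrogen H8, and at the saddle point they form a ring of four atoms. The product, `CC[C:8](=O)[CH2:3][CH2:1]O`, is a ketone with an unbranched chain of five carbons: C8 is now a ketone carbon bearing the ethyl group and C3, C3 is a methylene between C8 and C1, and C1 is a methylene bearing the hydroxyl group and the former H8. The geometries come from B3LYP-D3(BJ)/def2-SVP; the barriers, electronic energies in the gas phase, count from the separated molecules. From B3LYP-D3(BJ)/def2-SVP to ωB97M-V/def2-TZVP this step's barrier goes from 48.0 kcal/mol to 51.1 kcal/mol: by +3.1 kcal/mol. Its class, 86 steps computed alike, has a median of +3.6 kcal/mol for that change, with eight of ten from +1.1 kcal/mol to +5.8 kcal/mol: this step lies inside that span. For a next step computed alike expect the barrier at ωB97M-V/def2-TZVP within 2.5 kcal/mol of its barrier at B3LYP-D3(BJ)/def2-SVP plus the class's median: of the steps counted, eight of ten or more bear that out. With nothing added this step's barriers at B3LYP-D3(BJ)/def2-SVP and at ωB97M-V/def2-TZVP lie 3.1 kcal/mol apart; the class's median added gives a sum of 51.6 kcal/mol, 0.5 kcal/mol away: within the allowance. The 86 steps counted include this step.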